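Question: how far along its path does the saddle point of this step lie, and where does that place the step among the others of its class?

At the reactant end of the path every bond still stands as drawn on the left of this reaction: `CC(C)(C)C[CH:9]=[O+:7][BH-:1](C)C>>CC(C)(C)C[CH2:9][O:7][B:1](C)C`. The step drawn here, read from left to right, is a hydride shift from boron to carbon in the Lewis adduct of a borane and a carbonyl compound.

The molecule on the left is a single species, an aldehyde whose oxygen atom, O7, is bonded to the boron atom B1. C9-O7 is drawn as a double bond. B1 carries two methyl groups and the hydrogen H1, and it is also bonded to O7. B1 bears a formal negative charge. O7 has one double bond and one single bond, and it bears a formal positive charge. C9, the carbonyl carbon, has O7 as one neighbour, one hydrogen atom as another, and a methylene group as the third. That methylene group bears a tert-butyl group, so the tert-butyl group stands one carbon away from C9. H1 and C9 share no bond on this side of the reaction.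

Read from left to right, the hydrogen H1 moves from B1 to C9. H1-C9 forms and B1-H1 breaks, which makes one bond of each kind. C9-O7 drops to a single bond. B1-O7 is drawn as a single bond on both sides of the reaction.

The molecule on the right carries no formal charges. C9 is now a methylene carbon, bearing the former H1 and the hydrogen it held from the start, and it stands between O7 and the methylene group with the tert-butyl group. O7 has two single bonds, one to C9 and one to B1. B1 has three bonds, to O7 and to its two methyl groups. None of the bonds within the methyl groups or the tert-butyl group changes in this step. The two bonds to H1 are the ones whose progress along the path is at issue here.

A bond's progress is the share made of its change in Wiberg bond order from end to end of the path; the energies, electronic, in the gas phase, at B3LYP-D3(BJ)/def2-SVP, count from the minimum at the reactant end of the path. The step has a barrier of 13.0 kcal/mol and a reaction energy of -43.1 kcal/mol. The saddle point in numbers: H1-C9 1.93 Å (bond order 0.10) and B1-H1 1.26 Å (bond order 0.80). On the mean the two forming and breaking bonds have come 13% of their way at the saddle point; the 85 steps of its class computed alike show a median of 10%, eight of ten between 4% and 14%: this step lies at the upper edge of that span, within a point of its end. These steps split at their median reaction energy, -37.5 kcal/mol: the more downhill half has its saddle points at a median of 12%, the other half at 10%: 2 points apart, the more downhill half the further along, but step by step the tie is weak (a correlation of -0.16 between reaction energy and progress; short of -0.50): in this class the two halves do not part clearly; this step is of the more downhill half. Its class beside two others computed alike, in the order of their median reaction energies; each gives that median and the median of how far the bonds have come at the saddle points: this step's class, 85 steps: -37.5 kcal/mol, 10%; a transfer of two hydrogens from formic acid to a carbonyl group, drawn as one step, 124 steps: -17.4 kcal/mol, 42%; an uncatalysed transfer of two hydrogens from an alcohol to a carbonyl group, 40 steps: +5.8 kcal/mol, 51%. In this step's class the bonds have come within 6 points of the class's median in eight of ten or more of the steps: so much to allow for on a next step of the class.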